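Notes to self on the cyano shift with ring closure, `C=[C:3](C[C:7](N)=[C:4](N)N)[C:8]#N>>C=[C:3]1C[C@:7]1(N)[C:4](N)(N)[C:8]#N`. What the forecaster could see: the two drawn structures, the list of bonds that change, the level and the medium. What it had no access to: any energy, any length, any bond order from the calculation.

Reading the drawing myself. The reactant `C=[C:3]([C:8]#N)C[C:7](N)=[C:4](N)N` is an open chain. C3 carries the cyano carbon C8 and a terminal methylene group, and a methylene link joins C3 to C7. C7 bears one amino group and is doubly bonded to C4, which bears two amino groups. In the product `C=[C:3]1C[C@:7]1(N)[C:4](N)(N)[C:8]#N` C7 and C3 are joined, so a three-membered ring has closed out of C3, the linking methylene carbon and C7, with the terminal methylene still on C3. The cyano group now sits on C4. In bond terms: C4-C8 forms, C7-C3 forms, C3-C8 breaks. C4-C7 drops to a single bond. The reacting atoms C3, C8, C4 and C7 make a ring of four atoms at the saddle point.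

The forecast, in short. The forecaster pictured C7 closing onto C3 while the cyano group bridges C3 and C4 at the saddle point. It reasoned that the product gives up the conjugation of the amino-substituted double bond and should lie above the reactant in energy. The forecaster concluded that the transition state would therefore come late. For the bridging cyano carbon it expected both partial bonds to be stretched by like amounts, with the breaking one guessed a bit shorter than the forming one. The forecaster argued that a gas-phase cyano migration tied to closing a small ring should cost more than an ordinary pericyclic step, and it guessed the barrier on that reasoning.

Now the calculation, geometry before energy. The optimised saddle point has a single imaginary frequency of 455i cm-1. Start with the bond that carries the cyano group away: the structure has C3-C8 at 1.44 Å at the reactant end of the path and then C3-C8 at 2.01 Å at the transition state. The forecast of 2.05 Å for C3-C8 is 0.04 Å longer than the calculated value and counts as a hit. Next the bond that takes the cyano group up, for which the saddle point shows C4-C8 at 1.51 Å, to be set beside C4-C8 at 1.49 Å at the product end of the path. On that length, the blind forecast of 2.15 Å for C4-C8 at the transition state is 0.64 Å longer than the calculated value. The ring-closing contact completes the set: C7-C3 at the transition state, 2.02 Å, and C3-C8, 2.01 Å, are about the same.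

How does the motion at the saddle point divide among these bonds? In the mode, C3-C8 makes up 78% of the stretching of the three forming and breaking bonds in the imaginary mode, and C7-C3 makes up 21% of the stretching of the three forming and breaking bonds in the imaginary mode, and C4-C8 makes up 1% of the stretching of the three forming and breaking bonds in the imaginary mode.

How far has each bond come? A convention to fix for later: the bond orders are of Wiberg's kind, in the IAO basis and the charges are IAO charges, at B3LYP-D3(BJ)/def2-SVP. By that count C4-C8 has covered 96% of the way to its product bond order at the transition state, while C3-C8 has covered 63% of the way to its product bond order. For the ring closure, C7-C3 has covered 30% of the way to its product bond order. The former double bond appears as C4-C7 with a bond order of 0.91. Averaged, the three forming and breaking bonds have made 63% of their change in bond order on average, and the analysis assigns a synchronicity of 0.74 at the transition state. For the sequence, along the path C4-C8 changes before C3-C8, and along the path C7-C3 lags behind C4-C8. The path has a single stage. As to where the saddle point sits on the path: the blind forecast that the transition state would be late holds: the transition state is late.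

Charges, reactant against saddle point, atom by atom. On the ring-closing pair I find C7 with a charge of 0.00 e at the reactant end of the path and C7 with a charge of 0.23 e at the transition state. Its partner has C3 with a charge of -0.01 e at the reactant end of the path and C3 with a charge of -0.16 e at the transition state.

Energies come at the end. Convention: energies are given in electronic energy at ωB97M-V/def2-TZVP//B3LYP-D3(BJ)/def2-SVP in the gas phase, unless something else is named, and a barrier is counted from the minimum at the reactant end of the path. The two ends of the path are separated by a reaction energy of 22.3 kcal/mol in electronic energy between the minima at the two ends of the path at ωB97M-V/def2-TZVP//B3LYP-D3(BJ)/def2-SVP in the gas phase. A check across functionals on the same geometries: the optimisation level itself yields a barrier in electronic energy above the minimum at the reactant end of the path at B3LYP-D3(BJ)/def2-SVP in the gas phase that comes to 76.6 kcal/mol. A second functional returns a barrier in electronic energy above the minimum at the reactant end of the path at M06-2X/def2-TZVP//B3LYP-D3(BJ)/def2-SVP in the gas phase that comes to 80.6 kcal/mol. The reference value for these notes is a barrier in electronic energy above the minimum at the reactant end of the path at ωB97M-V/def2-TZVP//B3LYP-D3(BJ)/def2-SVP in the gas phase that comes to 78.4 kcal/mol. For the height of the climb, the blind forecast of 46.0 kcal/mol for the barrier in electronic energy above the minimum at the reactant end of the path at ωB97M-V/def2-TZVP//B3LYP-D3(BJ)/def2-SVP in the gas phase lies 32.4 kcal/mol under the calculated value.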